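`CO[C:6]([O:7][CH2:1][C:5](C(C)(C)C)=[CH2:2])=[S:3]`

S3-C2 and O7-C1 are the bonds to be made and broken in `CO[C:6]([O:7][CH2:1][C:5](C(C)(C)C)=[CH2:2])=[S:3]>>CO[C:6](=[O:7])[S:3][CH2:2][C:5](C(C)(C)C)=[CH2:1]`. The step drawn here, read from left to right, is a [3,3] rearrangement of an O-allylic thiono compound to the S-allylic thiolo compound, drawn as one step.

What is the molecule on the left? C6 is the carbon of a thiocarbonyl group, double-bonded to S3 and single-bonded to O7. O7 is joined to C1, C1 is joined to C5, and C5 is double-bonded to C2. These three carbons make up the allylic unit, with C1 as its oxygen-bearing end and C2 as its free methylene end.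

What is the molecule on the right? S3-C2 is the new bond, and O7-C1 is gone. C6-O7 rises to a double bond, and S3-C6 drops to a single bond. C6 is then the carbon of a carbonyl group, with S3 as its sulfur partner. C1-C5 rises to a double bond, and C5-C2 drops to a single bond. C1 is then the free methylene end of the allylic unit, and C2 is its sulfur-bearing end.

What else sits at the reacting atoms? C5 carries a tert-butyl group, and C6 carries a methoxy group. C1 and C2 each carry two hydrogens.

A reaction energy is the difference between the reactant and the product, each at its lowest located minimum; the geometries come from B3LYP-D3(BJ)/def2-SVP and stay the same at both levels; the energies are electronic, in the gas phase. This step's reaction energy is -13.9 kcal/mol at M06-2X/def2-TZVP and -15.3 kcal/mol at ωB97M-V/def2-TZVP; the shift is -1.4 kcal/mol. For this class (344 counted steps), shifts run from -1.8 kcal/mol to -1.1 kcal/mol in eight cases of ten, with a median of -1.4 kcal/mol; this step is among those counted and lies inside that span. With a further step of this class in hand, the class's rule gives its reaction energy at ωB97M-V/def2-TZVP as the one at M06-2X/def2-TZVP less 1.4 kcal/mol, give or take 0.4 kcal/mol, that span's farthest reach from its median; the margin tells how well the one level can stand in for the other in this class, not how accurate either is. On this step -13.9 kcal/mol less 1.4 kcal/mol gives -15.3 kcal/mol, which is the value computed at ωB97M-V/def2-TZVP to the tenth.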